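The structures as drawn place a cyano group on one carbon end of the ylide and a methyl group on one carbon of the alkene: `C/[N+:3]([CH2-:5])=[CH:4]\C#N.C[CH:7]=[CH2:9]>>C[N:3]1[CH2:5][CH2:9][C@H:7](C)[C@@H:4]1C#N`. As drawn, from left to right, this step is a 1,3-dipolar cycloaddition of an azomethine ylide to an alkene. The ylide, `C/[N+:3]([CH2-:5])=[CH:4]\C#N`, is a three-atom unit running from C5 through N3 to C4. N3, in the middle, carries a methyl group and the formal positive charge, and it is drawn with a double bond to C4. C4 bears one hydrogen and the cyano group. C5 is a methylene end, joined to N3 by a single bond as drawn, and it carries the formal negative charge. The alkene, `C[CH:7]=[CH2:9]`, is propene: its double bond joins C7, which bears one hydrogen and a methyl group, to C9, a methylene end. The labels pair the ends of the two molecules in one way. The carbon with the cyano group, C4, is joined to the carbon with the methyl group, C7, and the methylene end C5 is joined to the methylene end C9. Two bonds form in the same step, C4-C7 and C5-C9, and C7-C9 and N3-C4 each drop to a single bond. The transition state of this step has the endo shape. The product, `C[C@H:7]1[CH2:9][CH2:5][N:3](C)[C@H:4]1C#N`, holds a new five-membered ring of N3, C5, C9, C7 and C4. N3 there carries its methyl group and no formal charge, C4 bears the cyano group and one hydrogen, C7 bears the methyl group and one hydrogen, and C5 and C9 are methylene groups of the ring. C4 and C7 are drawn as stereocentres. Counted from the complex of the two partners: electronic energies, gas phase, geometries from B3LYP-D3(BJ)/def2-SVP throughout. Counted from the separated molecules this step's barrier at B3LYP/def2-SVP is 8.0 kcal/mol: the two first bind to a complex 0.8 kcal/mol below them, and it is from that complex that the climb to the saddle point starts; so the barriers here count from it. Keep basis-set superposition in mind: with a double-zeta basis, partners that sit close use each other's basis functions, so the complex and the saddle point both come out a few kcal/mol too low relative to the separated molecules. Between B3LYP/def2-SVP and B3LYP-D3(BJ)/def2-SVP this step's barrier moves by -2.8 kcal/mol: from 8.8 kcal/mol to 6.0 kcal/mol. In its class, 308 steps computed alike, the same change comes to -2.1 kcal/mol in the median and to between -3.2 kcal/mol and -1.3 kcal/mol in eight of ten: this step lies inside that span. What to allow for on a next step of this class computed alike: 1.1 kcal/mol around the barrier at B3LYP/def2-SVP with the class's median added, as in eight of ten or more of these steps. On this step itself 8.8 kcal/mol with the median added gives 6.7 kcal/mol, 0.7 kcal/mol from the 6.0 kcal/mol at B3LYP-D3(BJ)/def2-SVP: within that allowance; with nothing added the two barriers lie 2.8 kcal/mol apart; this step is one of the 308 steps counted.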